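`CC(C)/[CH:6]=[S+:5]/[O-:1].CC(C)(C)[C:9]#[CH:2]>>CC(C)[C@H:6]1[S:5][O:1][CH:2]=[C:9]1C(C)(C)C`

`CC(C)/[CH:6]=[S+:5]/[O-:1].C[Si](C)(C)[C:9]#[CH:2]>>CC(C)[C@H:6]1[S:5][O:1][CH:2]=[C:9]1[Si](C)(C)C`

One class holds both reactions shown: taken from left to right as drawn, either one is a 1,3-dipolar cycloaddition of a sulfine (a thiocarbonyl oxide) to an alkyne.

Both reactions start from the same sulfine: an isopropyl group on C6, a double bond from C6 to S5, and O1 on sulfur, with a formal plus charge on S5 and a formal minus charge on O1. In the tert-butyl member and the trimethylsilyl member alike, the left-hand side holds this sulfine and a terminal alkyne, with a triple bond C9-C2 and a hydrogen on C2. The right-hand side of each is one molecule with no formal charges: a five-membered ring running from C6 to S5, O1, C2 and C9, and back to C6. Two new bonds stand there: C6-C9 forms and O1-C2 forms. C6-S5 drops to a single bond, and C9-C2 is drawn as a double bond on the right-hand side. No link between two atoms is gone outright. The one group that changes is the group on C9: tert-butyl in the tert-butyl member, trimethylsilyl in the trimethylsilyl member. On the left-hand side it sits on an alkyne carbon. On the right-hand side it sits on a ring carbon, still C9, which carries the new bond to C6. On both sides, then, the group stands directly on an atom whose bonds change.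

Right-hand side less left-hand side, taken between the separate, relaxed molecules of the two sides: that is either member's reaction energy; the same structures, those optimised at B3LYP-D3(BJ)/def2-SVP, are used at both levels; gas phase and electronic energy are common to the four reaction energies; lower means further towards the negative; at 1.0 kcal/mol or less apart, two reaction energies are too close to call.

At B3LYP-D3(BJ)/def2-SVP, -62.8 kcal/mol is computed as the reaction energy of the tert-butyl member, -62.8 kcal/mol as that of the trimethylsilyl member: to the tenth the two values agree, too close to call.

For the reaction energy at ωB97M-V/def2-TZVP the calculation returns -49.6 kcal/mol for the tert-butyl member and -48.3 kcal/mol for the trimethylsilyl member: the tert-butyl member is lower in reaction energy by 1.3 kcal/mol.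

The difference, the trimethylsilyl member's reaction energy less the tert-butyl member's, is itself a reaction energy: that of a formal exchange, the trimethylsilyl member's reaction run forwards and the tert-butyl member's run backwards.

On going from B3LYP-D3(BJ)/def2-SVP to ωB97M-V/def2-TZVP the reaction energy of the tert-butyl member shifts by +13.2 kcal/mol, the one of the trimethylsilyl member by +14.5 kcal/mol; that takes the difference from 0.0 kcal/mol to +1.3 kcal/mol: a change of 1.3 kcal/mol.

In this class, where 566 pairs of 461 reactions are counted, by size, reaction energies shift by 11.6 kcal/mol in the median and differences change by 0.6 kcal/mol; eight in ten differences change by no more than 1.8 kcal/mol; of 435 pairs with a lower member at B3LYP-D3(BJ)/def2-SVP, that member is still the lower at ωB97M-V/def2-TZVP in 374, the other one in none, and the call is too close in 61; the pairs counted for the class include this pair.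

Looking ahead to the next pair of this class, take the difference at ωB97M-V/def2-TZVP to be its value at B3LYP-D3(BJ)/def2-SVP: within 1.8 kcal/mol of that value eight times out of ten; the lower member stays the lower in 374 of 435 pairs that can be ranked; for a single reaction energy the median shift is 11.6 kcal/mol: at least twice a difference's 0.6 kcal/mol; whether either level is right in itself, these counts do not say.

For this pair the rule is off by 1.3 kcal/mol, a miss within the 1.8 kcal/mol that covers eight pairs in ten; no ranking can be given at B3LYP-D3(BJ)/def2-SVP; at ωB97M-V/def2-TZVP the tert-butyl member is the lower.

How often such an estimate holds was counted on some computed cases of the class; for further cases it may hold less often.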